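Looking at `C=C` and `[H]/N=C(\C)N` side by side on the board, the forecaster thought at once of a four-centre exchange, and it expected such an exchange to be costly. We can read the bookkeeping off the labelled reaction, `C=[CH2:1].[H]/N=[C:6](\C)[NH2:9]>>[H]/N=[CH:6]/C.C=[CH:1][NH2:9]`. C1-H1 breaks and C6-N9 breaks. C6-H1 forms and N9-C1 forms. The products are `[H]/N=[CH:6]/C` and `C=[CH:1][NH2:9]`, and the four reacting atoms C1, H1, C6 and N9 close a ring of four at the transition state.

Now let us retell how the forecaster went on. The forecaster reasoned that the hydrogen would pass between two carbons of like electronegativity, so that polar help for the bridging arrangement should be small. It reasoned that a hydrogen in so tight a ring would have to shift almost sideways, with poor overlap. The forecaster thought the amidine partner might ease things somewhat, while it expected hardly any help from the ethylene partner with its strong vinylic bond to hydrogen. The forecaster concluded that the barrier should be very large, of the kind it associated with thermal four-centre exchanges.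

On geometry, the forecaster expected the hydrogen transfer to stand roughly in the middle, with the breaking bond from carbon to hydrogen stretched accordingly. It reasoned that bonds between carbon and nitrogen would be made and broken over longer distances than a hydrogen transfer, so the breaking bond to nitrogen should be substantially stretched. The forecaster judged that breaking and making would both be well along and that the energy change would be moderate, so the transition state should be central.

We turn to the saddle point itself, and we begin with distances. The calculation gives lengths of 1.63 Å for C6-H1 and 1.50 Å for N9-C1 and 1.47 Å for C1-H1 and 1.53 Å for C6-N9 at the transition state. To ask what those distances mean for the bonding we need a convention: charges are IAO charges and bond orders are Wiberg bond orders in the IAO basis, at B3LYP-D3(BJ)/def2-SVP on the data set's geometries. On the two breaking bonds: the bond order of C1-H1 at the transition state, 0.44, is smaller than that of C6-N9, 0.83. On the two forming bonds: the bond order of N9-C1 at the transition state, 0.89, is larger than that of C6-H1, 0.30. On how far each of the bonds at nitrogen has come: N9-C1 has made 76% of its change in bond order at the transition state, and C6-N9 has made 29% of its change in bond order. For the four bonds as a set, on average the four forming and breaking bonds stand at 48% of their change in bond order, and the calculation gives a synchronicity of 0.76 at the transition state.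

Next we ask how high this ring of four sits. A word on conventions: energies are given in electronic energy at B3LYP-D3/TZVP in the gas phase, unless something else is named, and a barrier is counted from the separate reactants, each as the data set optimised it on its own. The RGD1 data set reports no path followed from this saddle point at a DFT level; it assigned the saddle point to this reaction with a trained classifier; the energies, at B3LYP-D3/TZVP, are the set's own, and the bond orders and charges are ours, at B3LYP-D3(BJ)/def2-SVP on the set's geometries. The calculation gives an 85.5 kcal/mol barrier in electronic energy at B3LYP-D3/TZVP in the gas phase (above the separate reactants, each as the data set optimised it on its own). Between the two sides it gives a reaction energy of 9.2 kcal/mol in electronic energy at B3LYP-D3/TZVP in the gas phase (between the molecules of the two sides, each as the data set optimised it on its own). For the back reaction it gives a reverse barrier in electronic energy at B3LYP-D3/TZVP in the gas phase (above the separate products, each as the data set optimised it on its own) that comes to 76.4 kcal/mol.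

Now we go down the board item by item. On the barrier: the blind forecast of 72.0 kcal/mol for the barrier in electronic energy at B3LYP-D3/TZVP in the gas phase (above the separate reactants, each as the data set optimised it on its own) came out 13.5 kcal/mol too low. On the bond from C1 to the hydrogen: the blind forecast of 1.38 Å for C1-H1 at the transition state came out 0.09 Å too short, which counts as a hit. On the bond from C6 to the nitrogen: the forecast of 1.95 Å for C6-N9 came out 0.42 Å too long. On the place of the saddle point between the two sides: the blind forecast that the transition state would be central holds: the transition state is central.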